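In `C[C@H:7]1[CH:1]=[C:2](Cl)[CH2:6][S:4]1(=O)=O>>C/[CH:7]=[CH:1]\[C:2](Cl)=[CH2:6].O=[S:4]=O`, the bonds to be broken are C7-S4 and C6-S4, and no bond forms between atoms that were unbonded. The reactant is a five-membered ring of four carbons and one sulfur. S4 carries two doubly bonded oxygens and is flanked by C7 and C6. C7 is a stereocentre bearing a methyl group and one hydrogen, and C6 is a methylene carbon. The ring double bond joins C1, which bears one hydrogen and is attached to C7, to C2, which bears a chlorine atom and is attached to C6. S4 leaves with its two oxygens as sulfur dioxide, while C7-C1 and C2-C6 each rise to a double bond and C1-C2 drops to a single bond. The organic product is an open-chain diene, drawn with the methyl group and C2 cis across the new double bond at C7. The numbers of 35 reactions of our own computing, each, as drawn, a cheletropic loss of sulfur dioxide from a 3-sulfolene to a diene, stand together on a card (a summary in numbers, counted over reactions of one class) of this reaction's class; they all start from a 3-sulfolene with a methyl group on a saturated ring carbon and a group on a double-bond carbon; of each the card counts the path that forms the new stereogenic double bond in the (Z) form. The card's reactions differ from one another in the group on the double-bond carbon farther from the methyl group; in all else that is drawn they are alike. At ωB97M-V/def2-TZVP//B3LYP-D3(BJ)/def2-SVP in the gas phase, all energies are electronic; a barrier counts from the minimum at the reactant end of the path. The card's median barrier is 37.7 kcal/mol, and eight of ten of its barriers lie between 36.5 kcal/mol and 39.0 kcal/mol. Tried on its own members, each left out in turn, the median of the others misses the calculated barrier by 0.9 kcal/mol on the mean; 94% of these estimates lie within two kcal/mol. For this reaction, left out of the count, the card says 37.7 kcal/mol. Computed for this reaction itself, the barrier is 37.7 kcal/mol. Of the card's barriers eight in ten fill a range, and this one lies inside it. The estimate came out exactly right, to the tenth; the card's mean error is 0.9 kcal/mol. Of the two breaking bonds the card counts, in each reaction, the shorter and the longer; at the saddle point, the shorter breaking bond (C6-S4 here) measures 2.16 Å to 2.30 Å in eight of ten of the card's reactions, 2.24 Å by the card's estimate and 2.25 Å in the calculation; the longer breaking bond (C7-S4 here) measures 2.42 Å to 2.52 Å in eight of ten of the card's reactions, 2.47 Å by the card's estimate and 2.46 Å in the calculation.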